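The drawn reaction is `[CH:7](/C(NC[C@@H](CC)C)=O)=[CH:3]\CCCCC#CC#C.[CH:9]1=[CH:8]C[CH:4]=[CH:5]1.c1ccc(cc1)Nc1c(=O)c(c1Nc1ccccc1)=O>>C([C@@H](CC)C)NC([C@H:7]1[C@@H:8]2C[C@@H:4]([CH:5]=[CH:9]2)[C@@H:3]1CCCCC#CC#C)=O.c1ccc(cc1)Nc1c(c(c1=O)=O)Nc1ccccc1`. This is a Diels-Alder reaction of an unsaturated carbonyl compound with a squaramide beside it. In the substrate, C3 and C7 are the two carbons of the alkene. C7 carries the amide carbonyl group, and C3 carries a chain that ends in two triple bonds. In the cyclopentadiene, C4=C5 and C9=C8 are the double bonds, and a methylene group links C4 to C8 in the ring. The diphenylsquaramide has a four-membered ring with two carbonyl groups and two nitrogen substituents, and it is drawn unchanged on both sides. In the product, C3-C4 and C7-C8 are new bonds. C5-C9 becomes double, while C3-C7, C4-C5 and C9-C8 drop to single bonds.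

The forecaster had the drawings, the bonds that change, the method and the questions, but no number. The forecaster reasoned that the diphenylsquaramide should bind the amide carbonyl oxygen through its two nitrogen-hydrogen groups, and that this contact should draw electron density from the alkene. The forecaster judged the amide a poor activating group because nitrogen donation would compete with the pull of the carbonyl on the alkene. The forecaster expected the alkyl chain on C3 to add hindrance and slight donation. The forecaster thought the cyclopentadiene unusually reactive because it would be locked in the required shape. The contact with the diphenylsquaramide should lower the barrier, and this effect might be especially strong in the gas phase. The forecaster weighed these effects and guessed a figure for the barrier. The forecaster reasoned that the beta carbon C3 should carry the largest acceptor coefficient of the polarized alkene. The forecaster expected the bound carbonyl to increase this polarization, and it expected the substituent on C3 to temper it. The forecaster expected C3-C4 to be shorter than C7-C8 at the transition state, and it guessed a length for each.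

Energies and coordinates stem from OrbMol v2 (a neural network potential). The potential stands in for ωB97M-V with def2-TZVPD. Energies and geometries both carry a correction from a small network trained on related steps at the potential's target DFT level. Gas-phase electronic energy is meant, measured from the minimum on the reactant side; at the start of the path the molecules form one complex. For this step the computation shows a 19.8 kcal/mol barrier. The blind guess of 17.0 kcal/mol for the barrier turned out 2.8 kcal/mol too low. The overall energy change is a -21.8 kcal/mol reaction energy from one end of the path to the other, where the products stay together as one complex. The barrier is counted from one arrangement and conformer of the partners, and a lower one may exist.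

GFN2-xTB provided the Wiberg bond orders. The two forming bonds have a C3-C4 bond order of 0.41 in the transition structure and a C7-C8 bond order of 0.25. The former alkene bond has a C3-C7 bond order of 1.43. Around the cyclopentadiene ring, the optimised structure has a C4-C5 bond order of 1.42, a C5-C9 bond order of 1.39 and a C9-C8 bond order of 1.51.

The geometry of the saddle point gives C3-C4 at 2.06 Å at the saddle point. The guess of 2.13 Å for C3-C4 proved 0.07 Å too long. The other forming bond appears with C7-C8 at 2.37 Å at the saddle point. The guess of 2.40 Å for C7-C8 ended up 0.03 Å too long. A hydrogen bond that is not drawn joins a hydrogen on nitrogen of the diphenylsquaramide to a carbonyl oxygen (two bonds from C7) at all three points. The drawing leaves out a hydrogen bond from another hydrogen on nitrogen of the diphenylsquaramide to a carbonyl oxygen (two bonds from C7), present at all three points. The carbonyl group on the alkene lies under the diene (endo), and the other approach is not told here.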